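`CC(=O)[C:8]#[N+:2][O-:7].C[CH:3]=[S:6]`

Acetyl on C8, methyl and one hydrogen on C3: those are the groups at the reacting carbons in `CC(=O)[C:8]#[N+:2][O-:7].C[CH:3]=[S:6]>>CC(=O)[C:8]1=[N:2][O:7][C@@H:3](C)[S:6]1`. The left-hand molecule is acetyl nitrile oxide, a chain of C8, N2 and O7 with a triple bond C8-N2, a formal plus on N2 and a formal minus on O7. The acetyl carbonyl carbon is bonded directly to C8. The other molecule is thioacetaldehyde, with a double bond S6-C3, and S6 carries no substituent.

Two bonds form: C8-S6 forms at the carbon end of the chain, and O7-C3 forms at the oxygen end. C8-N2 drops to a double bond, S6-C3 drops to a single bond, and the formal charges on N2 and O7 are gone. The product has a new five-membered ring. C3 now bears both O7 and S6 and is drawn as a defined stereocentre, while C8 bears S6 and a double bond to N2.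

The numbers of 34 reactions of our own computing, each, as drawn, a 1,3-dipolar cycloaddition of a nitrile oxide to a thiocarbonyl group, stand together on a card (a summary in numbers, counted over reactions of one class) of this reaction's class; all of them pair a nitrile oxide with thioformaldehyde, a thioaldehyde whose thioformyl group stands on a saturated carbon or an aromatic ring, or a thioketone; they have 5 to 10 non-hydrogen atoms in all. Electronic energies throughout, at ωB97M-V/def2-TZVP//B3LYP-D3(BJ)/def2-SVP in the gas phase; barriers are measured from the separated molecules. The card's barriers: median 2.5 kcal/mol; eight in ten from 0.9 kcal/mol to 5.2 kcal/mol. The card's test on itself: each member is left out in turn and given the median of the others; the mean absolute error is 1.2 kcal/mol, and 79% of the estimates lie within two kcal/mol. Left out in its turn, this reaction is given 2.5 kcal/mol. Computed, this reaction's barrier comes to 2.6 kcal/mol. Of the card's barriers eight in ten fill a range, and this one lies inside it. 0.1 kcal/mol too low: so the estimate came out, a miss smaller than the card's mean error of 1.2 kcal/mol. At the saddle point, the card has C8-S6 between 2.45 Å and 2.55 Å in eight of ten reactions and estimates 2.49 Å; calculated: 2.46 Å; the card has O7-C3 between 2.28 Å and 2.46 Å in eight of ten reactions and estimates 2.36 Å; calculated: 2.33 Å.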